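`C[c:4]1[n:5][n:1][cH:9][n:3][n:6]1.CS/[CH:10]=[CH:11]/C>>CS[C@@H:10]1[C@@:4]2(C)[N:5]=[N:1][C@H:9]([N:3]=[N:6]2)[C@H:11]1C`

`C[c:4]1[n:5][n:1][cH:9][n:3][n:6]1.C/[CH:10]=[CH:11]/C>>C[C@@:4]12[N:5]=[N:1][C@@H:9]([N:3]=[N:6]1)[C@@H:11](C)[C@@H:10]2C`

As drawn, from left to right, either reaction is a Diels-Alder reaction of an azine with an alkene or allene.

Both the methylthio member and the methyl member start from one azine, a six-membered ring of four nitrogen atoms and two carbon atoms. In that ring C4 carries a methyl group and C9 a hydrogen; C4 is bonded to N5 and N6, C9 to N1 and N3, N5 to N1, and N6 to N3. The partner in each member is an open-chain alkene with its double bond between C10 and C11, and C11 carries a methyl group in both. Two bonds form, C4-C10 and C9-C11, and no bond breaks. C10-C11 drops to a single bond. C4-N5, C4-N6, N1-C9 and N3-C9 each drop to a single bond, and N5-N1 and N6-N3 each rise to a double bond. The one group that is changed stands on C10, an atom that gains a bond: a methylthio group in the methylthio member, a methyl group in the methyl member. Each product is a bicycle with C4 and C9 as bridgeheads, linked through N5-N1, through N6-N3 and through C10-C11; the group on C10 stays there.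

Either member's barrier starts from the separated molecules; two barriers that lie 1.0 kcal/mol or less apart count as too close to call; both kinds of energy are asked on one set of geometries, optimised at B3LYP-D3(BJ)/def2-SVP, with the harmonic frequencies from there; the barriers are told at B3LYP-D3(BJ)/def2-SVP, in the gas phase, all of them; to get the zero-point-corrected energy, the harmonic vibrations' zero-point energy is added to the electronic energy.

In electronic energy one finds a barrier of 9.5 kcal/mol for the methylthio member and of 10.4 kcal/mol for the methyl member: the two lie 0.9 kcal/mol apart, too close to call.

The barriers in the zero-point-corrected energy are 11.4 kcal/mol for the methylthio member and 12.7 kcal/mol for the methyl member: the methylthio member has the lower one, by 1.3 kcal/mol.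

Between electronic energy and the zero-point-corrected energy the two barriers move by +1.9 kcal/mol (the methylthio member) and +2.3 kcal/mol (the methyl member); with its sign, as the methyl member's barrier less the methylthio member's, the gap reads +0.9 kcal/mol and then +1.3 kcal/mol: a move of 0.4 kcal/mol.

Among 406 counted pairs that 314 reactions of the class form, a gap moves by 0.2 kcal/mol in the median where a barrier moves by 1.7 kcal/mol (sizes alone), and by 0.4 kcal/mol or less in eight pairs of ten; of the 254 pairs whose gap is called in electronic energy, the order is kept in the zero-point-corrected energy by 242, turned round by none and too close to call for 12; this pair is one of those counted.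

For a further pair of this class, the gap in electronic energy carries over to the zero-point-corrected energy as it is, within 0.4 kcal/mol in eight cases of ten; a single barrier is another matter: its median move, 1.7 kcal/mol, is at least twice the gap's, 0.2 kcal/mol; what is counted is how the change of the kind of energy carries through a pair, not the error of the harmonic treatment.

The gap of this pair moves by 0.4 kcal/mol, which lies within the 0.4 kcal/mol of eight in ten; the order of the two is too close to call in electronic energy and called in the zero-point-corrected energy, with the methylthio member the lower.

How often such an estimate holds was counted on some computed cases of the class; for further cases it may hold less often.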